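We begin with the forecaster's first thought on seeing `C([N:4](C[C@@H]1C(C)([C@H]1c1ccc(S(N)(=O)=O)cc1)C)C1CCCCC1)CC[CH2:5][Br:6]>>S(=O)(=O)(c1ccc(cc1)[C@@H]1C(C)(C)[C@H]1C[N+:4]1(C2CCCCC2)CCC[CH2:5]1)N.[Br-:6]`: it reasoned that a neutral molecule would have to become a cation and a bromide anion, with only internal electrostatics to help. As drawn, the step is a displacement of bromide by an amine of the same chain, which closes a ring. Let us read the drawing slowly. N4 carries a cyclohexyl group, a methylene attached to the cyclopropane ring, and a chain of four carbons. C5 is the terminal carbon of that chain and bears Br6. N4-C5 forms and C5-Br6 breaks. The product has a five-membered ring around a positively charged nitrogen, and bromide stands apart as an anion.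

Now we follow the forecaster's weighing of the barrier. The forecaster reasoned that the transition state should carry substantial charge separation. The forecaster thought that the short tether would prevent a collinear approach, and it expected the angle at C5 to bend and add some cost. N4 should be a good nucleophile with its three alkyl groups, but the forecaster expected the cyclohexyl group and the branched group to cost something as N4 became four-coordinate. C5 should be an easy target as an unhindered primary carbon, and bromide should be a good leaving group. The forecaster concluded with one figure for the barrier from the balance of these factors.

For the two lengths, the forecaster reasoned that charge would have to develop substantially before the ion pair could gain its attraction, so C5-Br6 should be stretched. The forecaster argued that the constrained ring and the groups around N4 should keep N4-C5 slightly long.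

We turn to the calculation. Both energies and geometries were computed with the neural network potential OrbMol v2. For all our energies, barriers start from the reactant-side minimum, in gas-phase electronic energy, save where noted. What is the barrier? On the board we write a 20.8 kcal/mol barrier. The blind guess of 25.0 kcal/mol for the barrier turned out 4.2 kcal/mol too high. For the step as a whole, we note a 1.3 kcal/mol reaction energy, between the path's two minima, with the products together as an ion pair. A single starting conformer lies behind the barrier.

Next we look at the two bonds. The Wiberg bond orders come from GFN2-xTB. Take the carbon-bromine bond. The reactant has a C5-Br6 separation of 1.96 Å at the path's start. The transition state carries a bond order of 0.55 for C5-Br6 in the transition state and a C5-Br6 distance of 2.49 Å at the transition state. The guess of 2.58 Å for C5-Br6 lay 0.09 Å too long.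

Then we come to the new bond between nitrogen and carbon. The product has N4-C5 of length 1.51 Å at the path's end. The saddle point shows a bond order of 0.32 for N4-C5 at the saddle and an N4-C5 distance of 2.08 Å at the saddle point. The forecast of 2.02 Å for N4-C5 proved 0.06 Å too short. The potential imitates ωB97M-V with def2-TZVPD. The reaction energy is uphill only because nothing solvates the ions in the gas phase: in a polar solvent such a ring closure runs downhill, to the ammonium salt.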